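Notes to self on the four-centre exchange in `CONCN(C)C`, going to `COCNN(C)C`. The forecaster could see the two structures, the list of bonds that change, the level and the medium. It could see no energy, no geometry and no bond order from the calculation.

What the drawing says, with labels: `C[O:7][NH:6][CH2:3][N:5](C)C>>C[O:7][CH2:3][NH:6][N:5](C)C`. The link between C3 and N6 is there on both sides. O7 sits on N6 in the reactant and on C3 in the product. N5, the dimethylamino nitrogen, sits on C3 in the reactant and on N6 in the product. In bond terms, N6-O7 breaks and C3-N5 breaks, while C3-O7 forms and N5-N6 forms. The reacting atoms make a ring of four at the transition state.

Now the forecast, retold briefly. The forecaster reasoned that swapping two groups across a surviving bond in a four-membered array should be costly. It thought that the electron count of such an array would be unfavourable for a simple exchange, so the barrier was expected to be high. The forecaster argued that the heteroatoms should help somewhat. The nitrogen-oxygen bond was thought to be weak, and the lone pair on N5 was expected to engage N6 while C3-N5 lengthened. The forecaster pictured O7 attacking C3 as the amino group left, like an internal displacement at a saturated carbon. On the position of the transition state, the forecaster thought that a more stable product should push it toward the reactant side, but it reasoned that double migrations of this kind would be roughly symmetric. Its guess was therefore a central transition state. The forming bonds were both expected to be long. The forecaster expected C3-O7 to be the longer of the two, since it assumed that the leaving group on C3 would still be largely attached.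

On to the calculation, geometry before energy. For the new nitrogen-nitrogen contact, the optimised saddle point has N5-N6 at 1.70 Å at the transition state, against N5-N6 at 1.41 Å at the product end of the path. The blind forecast of 1.95 Å for N5-N6 at the transition state was 0.25 Å too long. The other forming bond comes out as C3-O7 at 2.07 Å, to be set beside C3-O7 at 1.40 Å at the product end of the path. For this distance, the blind forecast of 2.00 Å for C3-O7 at the transition state was 0.07 Å too short, which counts as a hit.

The two breaking bonds, for my own reference. C3-N5 starts as C3-N5 at 1.44 Å at the reactant end of the path and the saddle point shows C3-N5 at 1.63 Å at the transition state. Likewise the reactant has N6-O7 at 1.42 Å at the reactant end of the path, and at the top of the path I find N6-O7 at 2.18 Å at the transition state.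

Next question: how far has each bond come? A convention is needed here: by bond order is meant the Wiberg bond order in the IAO basis, by charge the IAO charge, at B3LYP-D3(BJ)/def2-SVP. For the breaking pair, N6-O7 stands at 82% of its change in bond order at the transition state, and C3-N5 stands at 34% of its change in bond order. For the forming pair, N5-N6 stands at 65% of its change in bond order, and C3-O7 stands at 22% of its change in bond order. Averaged over the ring, the four forming and breaking bonds have made 51% of their change in bond order on average. Where that places the saddle point on the path: the blind forecast that the transition state would be central holds: this is a central transition state.

One charge pair worth keeping is the one on oxygen: the computed values are -0.33 e on O7 at the reactant end of the path and -0.64 e on O7 at the transition state.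

Finally the energies. Convention for these notes: energies are given in electronic energy at ωB97M-V/def2-TZVP//B3LYP-D3(BJ)/def2-SVP in the gas phase, unless something else is named, and a barrier is counted from the minimum at the reactant end of the path. Between the ends, the calculation gives a reaction energy in electronic energy between the minima at the two ends of the path at ωB97M-V/def2-TZVP//B3LYP-D3(BJ)/def2-SVP in the gas phase that comes to -12.7 kcal/mol. The climb to the four-membered saddle point comes out as a barrier of 74.9 kcal/mol in electronic energy above the minimum at the reactant end of the path at ωB97M-V/def2-TZVP//B3LYP-D3(BJ)/def2-SVP in the gas phase. As to the height, the blind forecast of 42.0 kcal/mol for the barrier in electronic energy above the minimum at the reactant end of the path at ωB97M-V/def2-TZVP//B3LYP-D3(BJ)/def2-SVP in the gas phase was 32.9 kcal/mol too low.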